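A forecaster looking at this step had the structures, the bonds that change, the level of theory and the medium; it had no number from the calculation, neither an energy nor a length nor a bond order. Partner A is `[CH3:9][C:5](=O)[OH:3]`, which bears O3, H9, C5 and C9, and partner B is `[CH2:7]=[CH2:8]`, which bears C7 and C8. The products are `[CH2:9]=[C:5]=O` and `[CH3:7][CH2:8][OH:3]`. H9 passes from C9 to C7, and O3 passes from C5 to C8. Thus two bonds form, H9-C7 and O3-C8, and two break, C9-H9 and C5-O3. C9-C5 rises to a double bond and C8-C7 drops to a single bond. The reacting atoms H9, C7, C8, O3, C5 and C9 form a ring of six atoms at the transition state.

The forecaster mistook C9-H9, which is α to the carbonyl group, for an unactivated carbon-hydrogen bond, and reasoned that giving up this bond and the strong carbon-oxygen bond of the acid would cost more than the new bonds at partner B could repay. It reasoned that turning a stable acid into a cumulated product should add to that cost. The forecaster concluded that the step should be strongly endothermic, and it inferred that the transition state should lie late. From the same mistaken view of C9-H9, the forecaster argued that a transfer through an unpolarised carbon-hydrogen bond and a poorly nucleophilic double bond should face a barrier clear above the energy of the step. In a late transition state C9-H9 should be stretched already, with H9 heading for C7. The forecaster reasoned that O3-C8 should be partly formed, since a bond between heavier atoms would trail the moving hydrogen.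

The energies come first. Unless something else is named, an energy here is an electronic energy at M06-2X/def2-TZVP on geometries from B3LYP-D3(BJ)/def2-SVP in the gas phase, and a barrier is counted from the complex of the two partners. For the step as a whole the calculation returns a reaction energy of 15.1 kcal/mol in electronic energy between the minima at the two ends of the path at M06-2X/def2-TZVP//B3LYP-D3(BJ)/def2-SVP in the gas phase. The path runs in one stage, and its saddle point carries a single imaginary frequency of 536i cm-1. The two partners at the saddle point show an electronic distortion energy of partner A of 86.0 kcal/mol at B3LYP-D3(BJ)/def2-SVP in the gas phase and an electronic distortion energy of partner B of 19.2 kcal/mol at B3LYP-D3(BJ)/def2-SVP in the gas phase, with an electronic interaction energy of -42.5 kcal/mol between the two distorted partners at the transition state at B3LYP-D3(BJ)/def2-SVP in the gas phase. The frontier orbitals come next: the gap from the HOMO of partner A to the LUMO of partner B at B3LYP-D3(BJ)/def2-SVP, 7.7 eV, and the gap from the HOMO of partner B to the LUMO of partner A at B3LYP-D3(BJ)/def2-SVP, 7.7 eV, are about the same. Now the height of the saddle point. On the geometries optimised at B3LYP-D3(BJ)/def2-SVP, the saddle point's and those of the minima on both sides, the barrier in electronic energy above the complex of the two partners in the gas phase comes to 61.3 kcal/mol at B3LYP-D3(BJ)/def2-SVP, 67.6 kcal/mol at ωB97M-V/def2-TZVP and 67.6 kcal/mol at M06-2X/def2-TZVP. The blind forecast of 65.0 kcal/mol for the barrier in electronic energy above the complex of the two partners at M06-2X/def2-TZVP//B3LYP-D3(BJ)/def2-SVP in the gas phase was 2.6 kcal/mol too low.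

The geometry of the saddle point speaks to the two lengths. At the oxygen end of the ring the optimised structure has O3-C8 measuring 1.97 Å at the transition state, and the path ends with O3-C8 measuring 1.42 Å at the product end of the path. The blind forecast of 1.85 Å for O3-C8 at the transition state was 0.12 Å too short, which counts as a hit. At the hydrogen end the same structure has C9-H9 measuring 1.81 Å, and the path starts from C9-H9 measuring 1.10 Å at the reactant end of the path. The blind forecast of 1.45 Å for C9-H9 at the transition state was 0.36 Å too short. The two remaining bonds of the ring stand at H9-C7 measuring 1.20 Å and C5-O3 measuring 1.48 Å.

There remains the question of how far each bond has come, and for that, bond orders are Wiberg bond orders in the IAO basis and charges are IAO charges, at B3LYP-D3(BJ)/def2-SVP. Across the two partners, partner A has taken up 0.14 e of charge at the transition state, and partner B has given up 0.14 e of charge at the transition state. For C8 the calculation pairs a charge of -0.29 e on C8 at the reactant end of the path with a charge of -0.08 e on C8 at the transition state. For C7 it pairs a charge of -0.28 e on C7 at the reactant end of the path with a charge of -0.42 e on C7 at the transition state. The two carbon-carbon bonds of the ring stand at a C9-C5 bond order of 1.33 and a C8-C7 bond order of 1.27. On the hydrogen's side, C9-H9 has made 79% of its change in bond order, and H9-C7 has made 72% of its change in bond order. On the oxygen's side, O3-C8 has made 42% of its change in bond order, and C5-O3 has made 26% of its change in bond order. The four forming and breaking bonds have made 55% of their change in bond order on average, with a synchronicity of 0.74 at the transition state. The blind forecast that the transition state would be late does not hold: the transition state is central.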